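I start from the drawing: `C[C:8]1(C)[CH:3]=[CH:6][C:2](c2ccc(F)cc2)=[CH:9][S:7]1>>C[C:8](C)=[CH:3]/[CH:6]=[C:2](/c1ccc(F)cc1)[CH:9]=[S:7]`.

To the forecaster, the first thing in these structures was a ring that should open at one carbon-sulfur bond. As drawn, from left to right, this step is a six-electron ring opening of a 2H-thiopyran, in which the bond from sulfur to the saturated ring carbon breaks, to an open-chain thiocarbonyl compound with a cis middle double bond.

I want the bookkeeping fixed before I touch any number. The ring of the left structure has six atoms. Walking round it, I meet S7, C8, C3, C6, C2 and C9. C8 is the saturated ring carbon and carries two methyl groups. C2 carries the fluorophenyl group. C3 and C6 are joined by a double bond, and so are C2 and C9. On the right the ring is gone. S7 ends the chain, doubly bonded to C9. C8 is doubly bonded to C3, and C6 is doubly bonded to C2.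

So I write the changes down, one at a time. S7-C8 breaks. S7-C9 rises to a double bond. C8-C3 rises to a double bond. C6-C2 rises to a double bond. C3-C6 drops to a single bond. C2-C9 drops to a single bond.

Now I follow the forecast. The forecaster expected the two methyl groups on C8 to make the breaking bond a long, weak tertiary one. They should also help the new double bond at C8, and that should take something off the barrier. The forecaster reasoned that a thioaldehyde would be a poor trade for a cyclic diene plus a carbon-sulfur single bond. The opening should therefore be distinctly uphill. The forecaster judged that this cost would keep the barrier up against the help of the methyl groups. From an uphill step with a soft bond it expected a well stretched S7-C8 at the transition state. The ring should already be flattened and the new alkene largely formed. The transition state should be late. The forecaster guessed one value for the barrier and one for the S7-C8 distance.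

I take the height of the step next. Here the level is ωB97M-V/def2-TZVP//B3LYP-D3(BJ)/def2-SVP in the gas phase, energies are told in electronic energy and a barrier is measured from the minimum at the reactant end of the path, save where something else is named. The saddle point has a single imaginary frequency of 242i cm-1, and the path runs in one stage. The climb to it comes out as a barrier of 32.0 kcal/mol in electronic energy above the minimum at the reactant end of the path at ωB97M-V/def2-TZVP//B3LYP-D3(BJ)/def2-SVP in the gas phase. The blind forecast of 32.0 kcal/mol for the barrier in electronic energy above the minimum at the reactant end of the path at ωB97M-V/def2-TZVP//B3LYP-D3(BJ)/def2-SVP in the gas phase turned out exactly right, which counts as a hit. For the whole step I note a reaction energy that comes to 25.5 kcal/mol in electronic energy between the minima at the two ends of the path at ωB97M-V/def2-TZVP//B3LYP-D3(BJ)/def2-SVP in the gas phase.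

I go to the breaking bond. The optimised reactant has an S7-C8 distance of 1.86 Å at the reactant end of the path, and the saddle point has an S7-C8 distance of 2.67 Å at the transition state. The forecast of 2.45 Å for S7-C8 turned out 0.22 Å too short.

Two atoms of that bond deserve a look, and then the bonds themselves. By bond order is meant the Wiberg bond order in the IAO basis, by charge the IAO charge, at B3LYP-D3(BJ)/def2-SVP. Sulfur comes in with a charge of 0.17 e on S7 at the reactant end of the path and then carries a charge of -0.06 e on S7 at the transition state. The saturated carbon comes in with a charge of -0.01 e on C8 at the reactant end of the path and then carries a charge of 0.13 e on C8 at the transition state.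

How far has the breaking bond come? S7-C8 has made 76% of its change in bond order. At the saddle point I read S7-C8 with a bond order of 0.26. In the same structure the three bonds bound for double stand as S7-C9 with a bond order of 1.58, C8-C3 with a bond order of 1.47 and C6-C2 with a bond order of 1.39. The two bound for single stand as C3-C6 with a bond order of 1.37 and C2-C9 with a bond order of 1.32. The blind forecast that the transition state would be late holds: the transition state is late.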